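How high is the barrier of the step `COC(=O)[N-:9][N+:4](C)=[CH2:1].COCC[C:3]#[CH:8]>>COCC[C:3]1=[CH:8][CH2:1][N:4](C)[N:9]1C(=O)OC`, and what does that number depend on?

C1-C8 and N9-C3 have to form, C1-N4 drops to a single bond, and C8-C3 drops from a triple to a double bond. C1 is the methylene end, bonded to N4, which also carries a methyl group. N9 carries the ester group. C8 is the terminal alkyne carbon with its hydrogen, and C3 carries the methoxyethyl chain. The new ring therefore runs through C1, C8, C3, N9 and N4. As drawn, from left to right, this step is a 1,3-dipolar cycloaddition of an azomethine imine to an alkyne.

Which kind of energy does "the barrier" mean, and from which starting point is it counted? The convention comes first. Here the level is ωB97M-V/def2-TZVP//B3LYP-D3(BJ)/def2-SVP in the gas phase, energies are told in electronic energy and a barrier is measured from the separated molecules, save where something else is named. On that footing the step has a barrier that comes to 7.9 kcal/mol above the separated molecules, in electronic energy at ωB97M-V/def2-TZVP//B3LYP-D3(BJ)/def2-SVP in the gas phase.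

What happens to this number as the kind of energy changes? Zero-point energy is the vibrational energy that a molecule keeps even at absolute zero. With that term included, the step has a barrier that comes to 9.0 kcal/mol above the separated molecules, in electronic energy with zero-point energy at ωB97M-V/def2-TZVP//B3LYP-D3(BJ)/def2-SVP in the gas phase. Next comes a barrier that comes to 8.7 kcal/mol above the separated molecules, in enthalpy at ωB97M-V/def2-TZVP//B3LYP-D3(BJ)/def2-SVP in the gas phase. Passing on to free energy, the step shows a barrier that comes to 22.0 kcal/mol above the separated molecules, in free energy (harmonic, 1 atm) at ωB97M-V/def2-TZVP//B3LYP-D3(BJ)/def2-SVP in the gas phase. For the method that supplied the geometries, the barrier, counted from the separated molecules, rises by 14.1 kcal/mol when free energy (harmonic, 1 atm) takes the place of electronic energy at B3LYP-D3(BJ)/def2-SVP in the gas phase. With the low modes treated separately, the step shows a barrier that comes to 22.7 kcal/mol above the separated molecules, in free energy (low modes after Grimme, 1 atm) at ωB97M-V/def2-TZVP//B3LYP-D3(BJ)/def2-SVP in the gas phase. The standard state comes last, and its change brings a barrier that comes to 20.1 kcal/mol above the separated molecules, in free energy (harmonic, 1 M) at ωB97M-V/def2-TZVP//B3LYP-D3(BJ)/def2-SVP in the gas phase and a barrier that comes to 20.8 kcal/mol above the separated molecules, in free energy (low modes after Grimme, 1 M) at ωB97M-V/def2-TZVP//B3LYP-D3(BJ)/def2-SVP in the gas phase.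

The starting point is the remaining question. The two molecules can also be taken as a complex, the minimum at the reactant end of the path. The same saddle point then carries a barrier that comes to 10.9 kcal/mol above the complex of the two partners, in electronic energy at ωB97M-V/def2-TZVP//B3LYP-D3(BJ)/def2-SVP in the gas phase. Beside it stands a barrier that comes to 14.0 kcal/mol above the complex of the two partners, in free energy (harmonic, 1 atm) at ωB97M-V/def2-TZVP//B3LYP-D3(BJ)/def2-SVP in the gas phase. For the two zeros themselves, counted from the complex of the two partners the barrier in electronic energy at B3LYP-D3(BJ)/def2-SVP in the gas phase is 6.4 kcal/mol higher than counted from the separated molecules. Keep basis-set superposition in mind: with a double-zeta basis, partners that sit close use each other's basis functions, so the complex and the saddle point both come out a few kcal/mol too low relative to the separated molecules.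

Where does the step lead? It leads to `COCCC1=CCN(C)N1C(=O)OC`, whose ring holds five atoms. The step shows a -61.7 kcal/mol reaction energy between the minima at the two ends of the path, in electronic energy at B3LYP-D3(BJ)/def2-SVP in the gas phase. The path ends with a -63.1 kcal/mol reaction energy between the minima at the two ends of the path, in electronic energy at ωB97M-V/def2-TZVP//B3LYP-D3(BJ)/def2-SVP in the gas phase.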